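Handed `c1ccc(cc1)-c1coc2[c:3]([O-:1])c(OC)ccc2c1=O.C([CH2:4][Br:7])=C>>c1c(cccc1)-c1coc2c(ccc([c:3]2[O:1][CH2:4]C=C)OC)c1=O.[Br-:7]`, the forecaster reasoned that the aryloxide oxygen O1 would attack C4 from the back and push out bromide.

What happens here is a displacement of halide from an alkyl halide by an aryloxide.

What do the drawn structures give? In the substrate O1 carries the formal negative charge and sits on C3. C3 stands between the carbon with the methoxy group and a ring-fusion carbon bearing the ring oxygen. The second ring is six-membered and holds that ring oxygen, a carbonyl and a phenyl group. In the allyl bromide C4 is a methylene carrying Br7 on one side and a vinyl group on the other. Two bonds change as drawn: O1-C4 forms and C4-Br7 breaks.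

The forecaster judged the anion to be fairly soft and well stabilized. The forecaster reasoned that its charge would spread into the ring and that the fused ring would withdraw electron density further. That should make O1 a weaker nucleophile than a simple alkoxide, so the barrier should be above that of a bare, localized anion. The forecaster expected help at C4 from overlap of the vinyl pi system with the bonds that change, and it reasoned that bromide would be a good leaving group. Bromide should also be stabilized well enough for the step to release energy, though only moderately for a delocalized aryloxide. The forecaster concluded that these effects would fix the barrier. For the lengths, the forecaster pictured C4-Br7 stretched from its reactant value and O1-C4 well above its final length.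

Both energies and geometries were produced by a neural network potential named OrbMol v2. For the energies, the scale is gas-phase free energy (298 K, 1 atm, low modes after Grimme), from the complex of both partners, if nothing else is said.

How high is the step? The computation finds a barrier that comes to 12.5 kcal/mol. The blind forecast of 13.0 kcal/mol for the barrier lies 0.5 kcal/mol over the calculated value. The path was followed from one initial conformer.

Charges and Wiberg bond orders stem from GFN2-xTB. How far have the bonds changed at the saddle point? Around C4 the saddle point shows O1-C4 with a bond order of 0.25 in the transition structure and C4-Br7 with a bond order of 0.49. Next to it stands C3-O1 with a bond order of 1.35. And the charge? The substrate has given up charge at the transition state, and the allyl bromide has taken up charge at the saddle point.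

Now the lengths. The carbon-oxygen bond shows O1-C4 measuring 1.45 Å in the path's last minimum, against O1-C4 at 2.09 Å in the transition structure. The forecast of 2.02 Å for O1-C4 is 0.07 Å shorter than the calculated value. The carbon-bromine bond shows C4-Br7 at 1.98 Å at the path's reactant end, against C4-Br7 at 2.45 Å in the transition structure. The guess of 2.33 Å for C4-Br7 is 0.12 Å shorter than the calculated value. The potential mimics ωB97M-V/def2-TZVPD.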